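Which bonds change in the step `OC1(O)N=[C:5]1[NH2:7].O=[C:2]=[NH:1]>>O=[C:2]([NH:1][C:5]1=NC1(O)O)[NH2:7]`, and what barrier does the calculation give for it?

C2-N7 and N1-C5 have to be made, and C5-N7 has to be broken. Its class: steps of two public data sets, computed anew, in which bonds between the same elements form, break and change their order in the same pattern.

One reactant is a three-membered ring of two carbons and one nitrogen. Its ring carbon C5 carries an amino group through N7 and stands in a double bond to the ring nitrogen. The other ring carbon carries two hydroxyl groups and is singly bonded to C5 and to the ring nitrogen. The other reactant is isocyanic acid, a chain of three heavy atoms. N1 bears one hydrogen and a double bond to C2, and C2, which bears no hydrogen, is also double-bonded to oxygen. N7 bears two hydrogens in the reactant and in the product, and N1 bears one in both, so no hydrogen changes its atom in this step. The reacting atoms are N1, C2, C5 and N7, and at the saddle point they form a ring of four atoms. The double bond from C5 to the ring nitrogen and the two hydroxyl groups stand on both sides of the reaction as drawn.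

The product has C2-N7 and N1-C5 as its new bonds. N1-C2 drops to a single bond, and C2 now bears its oxygen, N1 and N7. C5 now bears N1 where it bore N7, and the three-membered ring is still there.

Both barriers are electronic energies in the gas phase, counted from the separated molecules, on geometries from B3LYP-D3(BJ)/def2-SVP. -4.2 kcal/mol: by so much this step's barrier moves from B3LYP/def2-SVP, 38.1 kcal/mol, to B3LYP-D3(BJ)/def2-SVP, 33.9 kcal/mol. The 106 steps of its class computed alike show -6.7 kcal/mol in the median for that change, eight of ten between -8.1 kcal/mol and -5.1 kcal/mol: this step lies over the upper end of that span. For a next step of this class computed alike: add the class's median to the barrier at B3LYP/def2-SVP and allow for 1.6 kcal/mol: in eight of ten or more of these steps the sum lay that near the barrier at B3LYP-D3(BJ)/def2-SVP. For this step the sum did not come within the allowance: 31.4 kcal/mol, 2.5 kcal/mol from its barrier at B3LYP-D3(BJ)/def2-SVP; with nothing added the two barriers lie 4.2 kcal/mol apart; this step is one of the 106 steps counted.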